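Notes to self on the rearrangement of `Fc1cccc(/[CH:7]=[CH:4]\[CH2:3][O:5][CH:6]=[CH2:2])c1` into `Fc1cccc([C@H:7]([CH2:2][CH:6]=[O:5])[CH:4]=[CH2:3])c1`.

Start with the ring of atoms in which everything happens. Going round: C2, C6, O5, C3, C4, C7, and then across the open gap to C2 again. That makes a ring of six reacting atoms at the transition state, and the calculation finds it as a chair. In the reactant, C2 and C6 are the vinyl group on the ether oxygen O5, C3 is the methylene carbon on the other side of O5, and C4 and C7 are the alkene carbons. C7 carries the fluorophenyl ring. The aryl ring itself takes no part in the bond changes as drawn.

The bookkeeping from the drawn structures is this. C2-C7 forms. O5-C3 breaks. C6-O5 rises to a double bond, which gives the aldehyde of the product. C3-C4 rises to a double bond, which gives the terminal vinyl group. C2-C6 drops to a single bond, and C4-C7 drops to a single bond. C7 ends up with four different neighbours, so it is a stereocentre in `C=C[C@@H](CC=O)c1cccc(F)c1`.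

Questions I want answered on the way along the path. Where do the atoms of C2-C7 and O5-C3 stand near the reactant end of the bond-changing stretch, and what is the energy there? Do the new carbon-carbon bond and the old carbon-oxygen bond change together or one after the other? Where does the transition state lie, and how high is it? What do the two bonds look like on the product side?

Two conventions to fix. On bond orders: bond orders are Wiberg bond orders in the IAO basis. On energies: what follows is electronic energy at B3LYP-D3(BJ)/def2-SVP in the gas phase wherever nothing else is named, with each barrier counted from the minimum at the reactant end of the path.

Now the walk. The thing to look at near the reactant end is the gap between the two carbon termini and the state of the ether bond: 4% into the stretch of the path in which the bonds change, the electronic energy at B3LYP-D3(BJ)/def2-SVP in the gas phase stands at 14.6 kcal/mol above the minimum at the reactant end of the path; C2-C7 is 2.71 Å long (bond order 0.04), O5-C3 is 1.51 Å long (0.86).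

Next is the sequence of the two bonds. In the calculation, along the path C2-C7 lags behind O5-C3. The same shows at the top, where at the transition state, O5-C3 is further along than C2-C7.

Then the position of the top itself: the transition state lies at 41% of the stretch of the path in which the bonds change. Its height comes out as a barrier in electronic energy above the minimum at the reactant end of the path at B3LYP-D3(BJ)/def2-SVP in the gas phase that comes to 28.0 kcal/mol. A single-point energy on the same geometry yields a barrier in electronic energy above the minimum at the reactant end of the path at ωB97M-V/def2-TZVP//B3LYP-D3(BJ)/def2-SVP in the gas phase that comes to 34.0 kcal/mol.

Last, the product side of the saddle point. The things to check are again the two termini C2 and C7 and the distance of O5 from C3: 73% into the stretch of the path in which the bonds change, the electronic energy at B3LYP-D3(BJ)/def2-SVP in the gas phase stands at 17.9 kcal/mol above the minimum at the reactant end of the path; C2-C7 is 2.02 Å long (bond order 0.67), O5-C3 is 2.29 Å long (0.11).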